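Two bonds have to be made in `C1CC1[C:6]([CH:5]=[C:9]=[O:4])=[O:3].C[C:7]#[C:8]C>>C[c:7]1[o:3][c:6](C2CC2)[cH:5][c:9](=[O:4])[c:8]1C`: O3-C7 and C9-C8, and nothing has to be broken outright. Take a moment with the drawing and read the labels with me. C9 is the central carbon of the ketene unit: it carries O4 and is joined to C5 by a double bond. C5 is joined to C6, and C6 carries the ketone oxygen O3 and the cyclopropyl group. C7 and C8 are the two carbons of the triple bond, each with a methyl group. The chain O3, C6, C5, C9 comes from one reactant, the pair C7 and C8 from the other, so the two ends of the chain meet the two ends of the triple bond. The product holds a six-membered ring with one oxygen in it. The cyclopropyl group and the two methyl groups stay as drawn on both sides. In the drawing, O3-C6 drops to a single bond, C6-C5 rises to a double bond, C5-C9 drops to a single bond, and the triple bond C7-C8 drops to a double bond.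

The step drawn here, read from left to right, is a [4+2] cycloaddition of an alpha-oxoketene with an alkyne to a 4H-pyran-4-one.

You need two conventions for all that comes now. The level is B3LYP-D3(BJ)/def2-SVP in the gas phase and the energies are given in electronic energy, unless something else is named; a barrier is counted from the complex of the two partners. The bond orders are of Wiberg's kind, in the IAO basis and the charges are IAO charges.

Let us follow the path from the reactant end. Take the two pairs of atoms, O3 with C7 and C9 with C8. 23% into the stretch of the path in which the bonds change, the electronic energy at B3LYP-D3(BJ)/def2-SVP in the gas phase stands at 17.9 kcal/mol above the complex of the two partners; O3-C7 is 2.44 Å long (bond order 0.06), C9-C8 is 2.10 Å long (0.28).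

Where does the transition state lie? The transition state comes at 35% of the stretch of the path in which the bonds change. How high is it? The calculation puts the climb there at a 19.4 kcal/mol barrier in electronic energy above the complex of the two partners at B3LYP-D3(BJ)/def2-SVP in the gas phase. Beside that figure stands a 25.7 kcal/mol barrier in electronic energy above the complex of the two partners at ωB97M-V/def2-TZVP//B3LYP-D3(BJ)/def2-SVP in the gas phase.

How far have the bonds come at that point? Judged by how far the bond changes have come at the transition state, 27% on average (under 40% early, over 60% late), the transition state is early; the per cent of the stretch says where it lies on the way, which is another measure. And which of O3-C7 and C9-C8 has come further there? At the transition state, C9-C8 is further along than O3-C7.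

Now take the whole stretch: do the two new bonds change together or one after the other? Along the path C9-C8 changes before O3-C7. You can give each bond its place on the way. C9-C8 is half changed at 39% of the stretch of the path in which the bonds change, and O3-C7 is half changed at 67% of that stretch. The path has a single stage.

Go on to O3 and C7 once more, and to C9 and C8. 98% into the stretch of the path in which the bonds change, the electronic energy at B3LYP-D3(BJ)/def2-SVP in the gas phase stands at 21.1 kcal/mol below the complex of the two partners; O3-C7 is 1.49 Å long (bond order 0.95), C9-C8 is 1.50 Å long (1.00).

The point at 98% of that stretch is not the path's end: its energy stands 32.9 kcal/mol above the minimum at the product end of the path. The calculation finds a reaction energy of -54.0 kcal/mol in electronic energy between the minima at the two ends of the path at B3LYP-D3(BJ)/def2-SVP in the gas phase.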